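The bonds to make and break, named by atom label, come straight from the reaction as drawn: `C[C-:7](N)/[NH+:9]=[CH:1]/N.[CH4:6]>>C[CH:7](N)[NH:9][CH:1](N)[CH3:6]`. A class here gathers steps in which the same bonds change; in this step a carbon-carbon bond forms, a carbon-hydrogen bond forms, a carbon-hydrogen bond breaks and a carbon-nitrogen double bond becomes a single bond; its fellow members are steps that start from two molecules, from a public data set, recomputed here. Of a structure only the changing bonds, and which of them have an atom in common, decide on membership; 9 non-hydrogen atoms is the largest member's size.

C7-H6 and C1-C6 are the two bonds to make, and C6-H6 is the one to break. One partner is methane, carbon C6 with four hydrogens, and H6 is the hydrogen that changes hands. The other partner is an open chain that carries two formal charges and no net charge: C7 has the negative one and N9 the positive one. C7 bears a methyl group and an amino group, has no hydrogen as drawn, and is joined to N9 by a single bond. N9 bears one hydrogen and a double bond to C1, and C1 bears one hydrogen and an amino group. C7 and C1 are the two carbons on either side of N9, and they are the atoms that take the new bonds. H6 leaves C6 for C7, and the methyl group left from methane, with C6 at its centre, attaches to C1. The product carries no formal charges: N9 is a neutral nitrogen with one hydrogen and single bonds to both carbons, and C7 and C1 each now bear a methyl group, an amino group and one hydrogen.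

Barriers from the separated molecules, in electronic energy, in the gas phase, on geometries optimised at B3LYP-D3(BJ)/def2-SVP. This step's barrier is 32.7 kcal/mol at B3LYP/def2-SVP and 28.1 kcal/mol at B3LYP-D3(BJ)/def2-SVP: it moves by -4.6 kcal/mol. Eight of ten of the 54 steps of its class computed alike show a move between -7.0 kcal/mol and -4.3 kcal/mol, with a median of -5.5 kcal/mol: this step lies inside that span. Add the class's median to a barrier at B3LYP/def2-SVP: in eight of ten or more of these steps the sum lay within 1.5 kcal/mol of the barrier at B3LYP-D3(BJ)/def2-SVP; on a next step of the class allow for as much. If nothing is added, this step's barrier at B3LYP/def2-SVP is 4.6 kcal/mol off the one at B3LYP-D3(BJ)/def2-SVP; once the median is added the distance is 0.9 kcal/mol (the sum: 27.2 kcal/mol): within the allowance. This step is itself among the 54 steps counted.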